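`C[C:4](O)([OH:2])[C:9](C)(C)[O:1]O`

Which bonds have to be made and broken among the labelled atoms C4, C9, O1 and O2? Start from the reaction as drawn: `C[C:4](O)([OH:2])[C:9](C)(C)[O:1]O>>C[C@:4](O)([O:1]O)[C:9](C)(C)[OH:2]`. The steps of one class all share one pattern of changing bonds between the same elements; in this step two carbon-oxygen bonds form and two carbon-oxygen bonds break; the members are steps that start from one molecule, taken from two public data sets and computed anew. The class takes in which changing bonds share an atom and leaves out all else in a structure; in size the members go up to 9 non-hydrogen atoms. Read the labels across the arrow and you have the answer: C4-O1 and C9-O2 form, while C4-O2 and C9-O1 break. What do you find at these atoms in the reactant? C4 is a carbon with a methyl group and two hydroxyl groups, and O2 is the oxygen of one of those hydroxyl groups. Its neighbour C9 carries two methyl groups and a hydroperoxy group, attached through O1, whose outer oxygen bears a hydrogen. And the product? The hydroperoxy group now stands on C4 through O1, and O2 stands on C9 as a hydroxyl group with its hydrogen. C4 bears four different substituents: a methyl group, a hydroxyl group, a hydroperoxy group and C9. The product is drawn with a defined configuration at C4. What do the reacting atoms do at the saddle point? There C4, O1, C9 and O2 form a ring of four atoms. Both barriers count from the minimum at the reactant end of the path, at B3LYP-D3(BJ)/def2-SVP in the gas phase, with geometries and harmonic frequencies of that level; in this class one molecule passes through the saddle point. No vibration is ever at rest; what all of them keep at absolute zero is the zero-point energy, and its change enters the barrier. The electronic barrier of this step, 77.5 kcal/mol, becomes 73.9 kcal/mol with zero-point energy: the correction amounts to -3.6 kcal/mol. Four in five of 127 counted steps of the class show a correction from -4.2 kcal/mol to -2.8 kcal/mol, median -3.4 kcal/mol; this step's correction lies inside that range. An estimate for a further step of the class: its electronic barrier with 3.4 kcal/mol taken off, give or take 0.8 kcal/mol; at least four counted steps in five bear that out. For this step the median correction gives 74.1 kcal/mol, the computed barrier 73.9 kcal/mol: a gap of 0.2 kcal/mol, inside the margin.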